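The reaction as drawn is `CC(=O)[C:1]#[N+:5][O-:2].C/[N:3]=[CH:4]/CC(F)F>>CC(=O)[C:1]1=[N:5][O:2][C@@H:4](CC(F)F)[N:3]1C`. An acetyl group sits on C1, the carbon bound to N5, and O2 at the end of that chain carries the formal negative charge, with the formal positive charge on N5. On the other molecule, a methyl group sits on N3 and a difluoroethyl group on C4. As drawn, from left to right, this step is a 1,3-dipolar cycloaddition of a nitrile oxide to an imine. Partner A is `CC(=O)[C:1]#[N+:5][O-:2]`, which bears C1, O2 and N5, and partner B is `C/[N:3]=[CH:4]/CC(F)F`, which bears N3 and C4.

Two bonds form, C1-N3 and O2-C4, and together they close a ring of five atoms in the product. N3-C4 drops to a single bond, and C1-N5 is drawn triple in partner A and double in the product. Do the two new bonds advance at one pace? Which partner gives electrons, and what does it cost to bend each one into shape? How high is the barrier, and where does the step end?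

The optimised saddle point has lengths of 1.98 Å for C1-N3 and 3.42 Å for O2-C4 at the transition state. The closed ring has a C1-N3 distance of 1.38 Å at the product end of the path and an O2-C4 distance of 1.44 Å. For the electronic description, charges are IAO charges and bond orders are Wiberg bond orders in the IAO basis, at B3LYP-D3(BJ)/def2-SVP. How far has each new bond come? C1-N3 has made 30% of its change in bond order at the transition state, and O2-C4 has made 2% of its change in bond order. At the transition state, C1-N3 is further along than O2-C4, and this is an early transition state.

Which way does charge flow? Partner B has given up 0.27 e of charge at the transition state, and partner A has taken up 0.27 e of charge at the transition state. On the orbital side, the gap from the HOMO of partner A to the LUMO of partner B at B3LYP-D3(BJ)/def2-SVP, 7.2 eV, is larger than the gap from the HOMO of partner B to the LUMO of partner A at B3LYP-D3(BJ)/def2-SVP, 4.8 eV.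

For the energies, unless the sentence names something else, read every energy as free energy (harmonic, 1 M) at ωB97M-V/def2-TZVP on geometries from B3LYP-D3(BJ)/def2-SVP in the gas phase and every barrier as measured from the separated molecules. The cost of reaching this geometry differs between the partners: the electronic distortion energy of partner A at B3LYP-D3(BJ)/def2-SVP in the gas phase, 14.0 kcal/mol, is larger than that of partner B, 0.8 kcal/mol. Against this cost stands an electronic interaction energy of -15.1 kcal/mol between the two distorted partners at the transition state at B3LYP-D3(BJ)/def2-SVP in the gas phase. The climb to the saddle point comes out as a barrier of 17.4 kcal/mol at ωB97M-V/def2-TZVP//B3LYP-D3(BJ)/def2-SVP in the gas phase, in free energy (harmonic, 1 M), above the separated molecules. The step ends with a reaction energy of -33.2 kcal/mol at ωB97M-V/def2-TZVP//B3LYP-D3(BJ)/def2-SVP in the gas phase, in free energy (harmonic, 1 M), between the separate, relaxed molecules of the two sides.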